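In `F[Si:6](F)(F)[CH2:4]/[CH:2]=[CH:7]/c1ccncc1>>F[Si:6](F)(F)[C@H:7](c1ccncc1)[CH:2]=[CH2:4]`, the bond Si6-C7 forms and the bond Si6-C4 breaks. Read along the chain, C4-C2 rises to a double bond and C2-C7 drops to a single bond. The trifluorosilyl group starts on the methylene end C4 and finishes on C7, the carbon that carries the pyridine ring. As drawn, from left to right, this step is a 1,3-silyl shift of an allylsilane.

A sceptic asks what stands behind a barrier before asking for the barrier. Here the saddle point and the minima on both sides were optimised at B3LYP-D3(BJ)/def2-SVP in gas phase, and each other level named below is a single point on those geometries. Three things are open. How high is the barrier at the level of the geometry? What does the reaction energy come to there? And how far does each of these numbers differ when the level is changed and the structures are left alone?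

Energies are given in electronic energy at B3LYP-D3(BJ)/def2-SVP in the gas phase and a barrier is counted from the reactant at its lowest located minimum, unless something else is named. The height of the saddle point has to be known next: the calculation gives a barrier that comes to 46.7 kcal/mol above the reactant at its lowest located minimum, in electronic energy at B3LYP-D3(BJ)/def2-SVP in the gas phase. The product side needs a number of its own, and the same optimisation brings a reaction energy of 5.9 kcal/mol between the reactant and the product, each at its lowest located minimum, in electronic energy at B3LYP-D3(BJ)/def2-SVP in the gas phase.

What happens when the basis set is changed and the functional is kept? The single points bring a barrier that comes to 49.4 kcal/mol above the reactant at its lowest located minimum, in electronic energy at B3LYP-D3(BJ)/def2-TZVP//B3LYP-D3(BJ)/def2-SVP in the gas phase. For the product side there comes a reaction energy of 6.9 kcal/mol between the reactant and the product, each at its lowest located minimum, in electronic energy at B3LYP-D3(BJ)/def2-TZVP//B3LYP-D3(BJ)/def2-SVP in the gas phase. How large is the shift against the level of the geometry? In electronic energy in the gas phase, the change from B3LYP-D3(BJ)/def2-SVP to B3LYP-D3(BJ)/def2-TZVP//B3LYP-D3(BJ)/def2-SVP raises the barrier, counted from the reactant at its lowest located minimum, by 2.7 kcal/mol.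

What barrier do the last single points give, with functional and basis set both changed? These single points deliver a barrier that comes to 46.1 kcal/mol above the reactant at its lowest located minimum, in electronic energy at M06-2X/def2-TZVP//B3LYP-D3(BJ)/def2-SVP in the gas phase. The product side comes with a reaction energy of 6.0 kcal/mol between the reactant and the product, each at its lowest located minimum, in electronic energy at M06-2X/def2-TZVP//B3LYP-D3(BJ)/def2-SVP in the gas phase. And the shift against the level of the geometry? In electronic energy in the gas phase, the change from B3LYP-D3(BJ)/def2-SVP to M06-2X/def2-TZVP//B3LYP-D3(BJ)/def2-SVP moves the barrier, counted from the reactant at its lowest located minimum, by 0.6 kcal/mol: the two values count as about the same.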